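The oxazol-2-yl member: `Clc1ccc([C:5]#[N+:3][S-:2])cc1.c1coc([CH:9]=[CH2:8])n1>>Clc1ccc([C:5]2=[N:3][S:2][C@@H:9](c3ncco3)[CH2:8]2)cc1`. The methylthio member: `Clc1ccc([C:5]#[N+:3][S-:2])cc1.CS[CH:9]=[CH2:8]>>CS[C@@H:9]1[S:2][N:3]=[C:5](c2ccc(Cl)cc2)[CH2:8]1`. The pair shown is made of two reactions of a single class: from left to right as drawn, a 1,3-dipolar cycloaddition of a nitrile sulfide to an alkene each time.

The two reactions differ in one place: the group on C9 is an oxazol-2-yl group in the oxazol-2-yl member and a methylthio group in the methylthio member. The left-hand side of each reaction holds two molecules. One is the same nitrile sulfide in both: N3 is bonded to S2 and, by a triple bond, to C5, and C5 carries a chlorophenyl ring. N3 bears a formal positive charge and S2 a formal negative charge. The other molecule is an alkene, in which C9 is doubly bonded to the terminal methylene carbon C8. The right-hand side of each reaction is a single molecule with a five-membered ring made of S2, N3, C5, C8 and C9. Two new bonds stand there: C5-C8 forms and S2-C9 forms. C5-N3, a triple bond on the left-hand side, is a double bond on the right-hand side, and C8-C9 drops to a single bond. The formal charges on N3 and S2 are gone. On the left-hand side, the changed group stands directly on C9, one of the atoms whose bonds change. It is attached through the oxazole ring carbon between oxygen and nitrogen in the oxazol-2-yl member, and through a sulfur atom distinct from S2 in the methylthio member. On the right-hand side, it stands on the same atom as a substituent outside the ring. C9 is then a ring carbon bonded to S2 and C8, with N3 and C5 further off.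

A difference of 1.0 kcal/mol or less is too close to call; above that, the lower reaction energy is the more negative or less positive one; both reaction energies are defined alike: the difference between the separate, relaxed molecules of the two sides, with the left-hand side subtracted; the four reaction energies are electronic energies, computed at B3LYP-D3(BJ)/def2-SVP; structures are not part of the comparison: reactants and products are the gas-phase ones in both media. The oxazol-2-yl member has a reaction energy of -42.2 kcal/mol in the gas phase, the methylthio member one of -47.0 kcal/mol: the methylthio member is lower in reaction energy by 4.8 kcal/mol. In a conductor-like polarizable continuum model of acetonitrile the oxazol-2-yl member shows a reaction energy of -40.3 kcal/mol, the methylthio member one of -45.1 kcal/mol: a difference of 4.8 kcal/mol, and the methylthio member lies lower. The difference, the methylthio member's reaction energy less the oxazol-2-yl member's, is itself a reaction energy: that of a formal exchange, the methylthio member's reaction run forwards and the oxazol-2-yl member's run backwards. Putting the conductor-like model of acetonitrile in place of the gas phase shifts the oxazol-2-yl member's reaction energy by +1.9 kcal/mol and the methylthio member's by +1.9 kcal/mol; the difference is -4.8 kcal/mol both times: unchanged to the tenth. For 1,131 pairs from 621 reactions of the class, the median sizes are 2.7 kcal/mol for the shift of a reaction energy and 0.8 kcal/mol for the change of a difference; in eight pairs out of ten the change stays at 1.6 kcal/mol or less; a lower member can be named in the gas phase in 879 pairs: in the conductor-like model of acetonitrile the same member is lower in 811, the other in 2, and the call is too close in 66; that count includes this pair. For one more pair from the class, the difference in the gas phase serves as the estimate in the conductor-like model of acetonitrile, to within 1.6 kcal/mol eight times out of ten; the lower member stays the lower in 811 of 879 pairs that can be ranked; one reaction energy alone shifts by 2.7 kcal/mol in the median, at least double the 0.8 kcal/mol of a difference; what is measured is the change of medium, not the error of the continuum model. In this pair the difference is the same to the tenth at both settings, within the rule's 1.6 kcal/mol; the ranking is the same both times: the methylthio member lies lower in the gas phase and in the conductor-like model of acetonitrile.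

How often such an estimate holds was counted on some computed cases of the class; for further cases it may hold less often.

On the same geometries the more reliable ωB97M-V/def2-TZVP gives gas-phase reaction energies of -51.1 kcal/mol for the oxazol-2-yl member and -54.1 kcal/mol for the methylthio member.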